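The bonds that have to be made and broken are read by their atom labels from the reaction as drawn: `O=[C:8]=[CH:5]C(F)(F)F.O=[C:3]=[CH:2]C(F)(F)F>>O=[C:8]1[C@@H:5](C(F)(F)F)[C:3](=O)[C@@H:2]1C(F)(F)F`. The step drawn here, read from left to right, is a [2+2] cycloaddition of two ketenes to a cyclobutane-1,3-dione. Both molecules on the left are the same compound, a ketene with a trifluoromethyl group on the carbon that carries the hydrogen. In one copy the carbonyl carbon is labelled C8 and its carbon neighbour C5; in the other copy the corresponding labels are C3 and C2. C8 in one molecule and C3 in the other each bear two double bonds, one to oxygen and one to carbon. The right side holds a single molecule, a four-membered ring of carbon atoms with two carbonyl groups opposite each other. On that side C5-C3 forms, joining the substituted carbon of one ketene to the carbonyl carbon of the other, and C8-C2 forms, joining the carbonyl carbon of the first ketene to the substituted carbon of the second. No link between two atoms is gone on the product side: C5-C8 drops to a single bond, and C2-C3 drops to a single bond. C5 and C2 each carry one hydrogen and one trifluoromethyl group, and both are drawn as stereocentres. Only the level of the energy changes: the geometries are those of B3LYP-D3(BJ)/def2-SVP; by reaction energy is meant the difference between the separate, relaxed molecules of the two sides; the energies are electronic, in the gas phase. The reaction energy of this step is -17.8 kcal/mol at B3LYP/def2-SVP, -23.6 kcal/mol at B3LYP-D3(BJ)/def2-SVP: the reaction energy shifts by -5.8 kcal/mol. Within the class, over 52 counted steps, the median shift is -7.3 kcal/mol and eight of ten fall between -7.9 kcal/mol and -5.2 kcal/mol; among those counted, this step lies inside that span. On a further step of the class, the class's rule gives its reaction energy at B3LYP-D3(BJ)/def2-SVP as the one at B3LYP/def2-SVP less 7.3 kcal/mol, allowing 2.1 kcal/mol, that span's farthest reach from its median; it is the shift's spread that the margin measures: how near either level comes to the true value is another matter. Worked on this step, -17.8 kcal/mol less 7.3 kcal/mol makes -25.1 kcal/mol, where B3LYP-D3(BJ)/def2-SVP gives -23.6 kcal/mol, 1.5 kcal/mol away, inside the margin.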